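`C/[N+:5]([O-:3])=[CH:7]/C1CC1.C[C:9]#[C:8]CC#N`

Study notes, nitrone plus alkyne. On the nitrone, N5 carries a methyl group and O3, with a formal plus charge on N5 and a formal minus charge on O3. C7, the carbon double-bonded to N5, carries one hydrogen and a cyclopropyl ring. On the alkyne, C9 carries a methyl group, and C8 carries a methylene that leads on to the cyano group. The cyclopropyl ring and the cyano group stay as they are in the drawing.

The step as drawn: `C/[N+:5]([O-:3])=[CH:7]/C1CC1.C[C:9]#[C:8]CC#N>>C[N:5]1[O:3][C:8](CC#N)=[C:9](C)[C@@H:7]1C1CC1`. The step drawn here, read from left to right, is a 1,3-dipolar cycloaddition of a nitrone to an alkyne.

Reading the two sides against each other: two bonds form, C7-C9 and O3-C8. So the alkyne carbon with the methyl group ends up on C7, and the alkyne carbon with the methylene ends up on O3. C7-N5 drops to a single bond, and C9-C8 drops to a double bond. The formal charges on N5 and O3 are gone on the right-hand side. That side has a five-membered ring made of N5, O3, C8, C9 and C7. C7 is now a stereocentre, with its hydrogen, its cyclopropyl ring, N5 and C9 around it. N5 keeps its methyl group, C9 keeps its methyl group, and C8 keeps its methylene.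

Now the numbers, with the conventions noted once. What follows is electronic energy at B3LYP-D3(BJ)/def2-SVP in the gas phase, with each barrier counted from the complex of the two partners, wherever nothing else is named. Bond orders are Wiberg bond orders in the IAO basis.

Where does the transition state lie on the path? 42% of the stretch of the path in which the bonds change lies before the transition state. The atoms to look at are the pairs C7 and C9, O3 and C8: the point at 42% of the stretch of the path in which the bonds change has an electronic energy at B3LYP-D3(BJ)/def2-SVP in the gas phase of 18.6 kcal/mol above the complex of the two partners, with 2.23 Å for C7-C9 (bond order 0.32), 2.09 Å for O3-C8 (0.31).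

How high is the climb to that point? The calculation gives a barrier that comes to 18.6 kcal/mol above the complex of the two partners, in electronic energy at B3LYP-D3(BJ)/def2-SVP in the gas phase. Beside it stands a barrier that comes to 20.4 kcal/mol above the complex of the two partners, in electronic energy at ωB97M-V/def2-TZVP//B3LYP-D3(BJ)/def2-SVP in the gas phase.

And how far have the two new bonds come at the transition state? Early or late is judged here by the bond orders: on average the two forming bonds have come 32% of their way at the transition state (early under 40%, late over 60%), which makes it early; the place on the way, in per cent of the stretch, is a second measure. Along the path the bonds change in one stage.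

Back to C7-C9 and O3-C8 once more: the point at 97% of the stretch of the path in which the bonds change has an electronic energy at B3LYP-D3(BJ)/def2-SVP in the gas phase of 22.9 kcal/mol below the complex of the two partners, with 1.59 Å for C7-C9 (bond order 0.93), 1.47 Å for O3-C8 (0.95).

The path goes on beyond the point at 97% of that stretch: the energy there is still 14.7 kcal/mol above the minimum at the product end of the path. The step comes with a -37.6 kcal/mol reaction energy between the minima at the two ends of the path, in electronic energy at B3LYP-D3(BJ)/def2-SVP in the gas phase.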